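`CS[c:1]1o[cH:8][cH:5][cH:7]1.c1cc(C[CH:6]=[O:4])co1`

One position varies in this series: the group on C1 of the furan ring, where methylthio, acetamido, methoxy, bromo and ethyl are tried. The methylthio member is drawn with its labels as `CS[c:1]1o[cH:8][cH:5][cH:7]1.c1cc(C[CH:6]=[O:4])co1>>CS[C@@:1]12O[C@@H:8]([CH:5]=[CH:7]1)[C@H:6](Cc1ccoc1)[O:4]2`. The furans of the other members are `CC(=O)Nc1ccco1` for acetamido, `COc1ccco1` for methoxy, `Brc1ccco1` for bromo and `CCc1ccco1` for ethyl. The partner in all five is the aldehyde `O=CCc1ccoc1`.

What do the members share? In each, two bonds form. C8-C6 joins the unsubstituted carbon next to the ring oxygen to the aldehyde carbon. C1-O4 joins the substituted carbon to the aldehyde oxygen. In the drawn product, C5-C7 rises to a double bond, C8-C5 drops to a single bond, C7-C1 drops to a single bond, and C6-O4 drops to a single bond. The furan oxygen stays bonded to C1 and C8, and now bridges them. At the transition state of each member, C1, C7, C5, C8, C6 and O4 form a ring of six atoms.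

Where, then, do the members differ? Only in the group that stands directly on C1, a reacting atom, while C8 carries a hydrogen throughout. The atom that joins the group to C1 sorts them as drawn. Methylthio and methoxy both attach through a chalcogen atom bearing a methyl group, sulfur in one and oxygen in the other. Acetamido attaches through nitrogen and ethyl through carbon, and bromo is a single atom with nothing further on it. Two things are open: how high each barrier is, and which other quantity changes along with it.

How high are the barriers? One convention comes ahead of any energy: energies are given in electronic energy at ωB97M-V/def2-TZVP//B3LYP-D3(BJ)/def2-SVP in the gas phase and a barrier is counted from the separated molecules, unless something else is named. Each member's transition state is the exo one; the endo paths are not compared here. In the calculation, in rising order of the barrier in electronic energy above the separated molecules at ωB97M-V/def2-TZVP//B3LYP-D3(BJ)/def2-SVP in the gas phase: the methoxy member, 14.4 kcal/mol; the acetamido member, 17.4 kcal/mol; the methylthio member, 20.0 kcal/mol, and the ethyl member, 20.9 kcal/mol, about the same; the bromo member, 24.8 kcal/mol. The computed spread is a range of 10.4 kcal/mol between the lowest and the highest value of the barrier in electronic energy above the separated molecules at ωB97M-V/def2-TZVP//B3LYP-D3(BJ)/def2-SVP in the gas phase in the series.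

How far have the new bonds come at the saddle point? Here bond orders are Wiberg bond orders in the IAO basis, at B3LYP-D3(BJ)/def2-SVP. The transition state is central in all five members. Which of the two new bonds has come further? C8-C6 is further along than C1-O4 at the transition state of the methoxy member, and at the transition state of the ethyl member, C8-C6 is further along than C1-O4. What is the average progress at two of these saddle points? The two forming bonds have made 46% of their change in bond order on average at the transition state of the methoxy member, and the two forming bonds have made 52% of their change in bond order on average at the transition state of the acetamido member. How evenly do the two bonds change across the members? In rising order of the synchronicity at the transition state: the methoxy member, 0.59, and the acetamido member, 0.61, and the methylthio member, 0.64, about the same; the bromo member, 0.70, and the ethyl member, 0.74, about the same.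

Next come the distances, one bond at a time, beginning with the bond that ends on the substituted carbon. In rising order of the length of C1-O4 at the transition state: the ethyl member, 2.04 Å, and the bromo member, 2.06 Å, about the same; the methylthio member, 2.12 Å, and the acetamido member, 2.13 Å, about the same; the methoxy member, 2.17 Å. Does the C1-O4 distance go along with the barrier here?

Among the five members, in every pair that differs in both, the lower barrier in electronic energy above the separated molecules at ωB97M-V/def2-TZVP//B3LYP-D3(BJ)/def2-SVP in the gas phase goes with the longer C1-O4 distance at the transition state; in two further pairs the barrier differs though that distance does not.

The other new bond is C8-C6. In rising order of the length of C8-C6 at the transition state: the acetamido member, 1.76 Å, and the methylthio member, 1.77 Å, about the same; the bromo member, 1.82 Å, and the methoxy member, 1.82 Å, about the same; the ethyl member, 1.86 Å. Does the C8-C6 distance go along with the barrier here?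

Among the five members, in four of the seven pairs that differ in both, the lower barrier in electronic energy above the separated molecules at ωB97M-V/def2-TZVP//B3LYP-D3(BJ)/def2-SVP in the gas phase goes with the shorter C8-C6 distance at the transition state, in the other three with the longer: the two do not go one way together; in two further pairs the barrier differs though that distance does not.

Now the reaction energies. Each member closes the same bridged skeleton, and each closure has its own number. The calculation assigns a reaction energy of -1.0 kcal/mol in electronic energy between the separate, relaxed molecules of the two sides at ωB97M-V/def2-TZVP//B3LYP-D3(BJ)/def2-SVP in the gas phase for the methylthio member. Next to it stands a reaction energy of -3.5 kcal/mol in electronic energy between the separate, relaxed molecules of the two sides at ωB97M-V/def2-TZVP//B3LYP-D3(BJ)/def2-SVP in the gas phase for the acetamido member. Then comes a reaction energy of -7.6 kcal/mol in electronic energy between the separate, relaxed molecules of the two sides at ωB97M-V/def2-TZVP//B3LYP-D3(BJ)/def2-SVP in the gas phase for the methoxy member. The bromo furan has a reaction energy of -2.0 kcal/mol in electronic energy between the separate, relaxed molecules of the two sides at ωB97M-V/def2-TZVP//B3LYP-D3(BJ)/def2-SVP in the gas phase for the bromo member. The ethyl furan has a reaction energy of -2.5 kcal/mol in electronic energy between the separate, relaxed molecules of the two sides at ωB97M-V/def2-TZVP//B3LYP-D3(BJ)/def2-SVP in the gas phase for the ethyl member. Does the reaction energy go along with the barrier here?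

Among the five members, in every pair that differs in both, the lower barrier in electronic energy above the separated molecules at ωB97M-V/def2-TZVP//B3LYP-D3(BJ)/def2-SVP in the gas phase goes with the lower reaction energy between the separate, relaxed molecules of the two sides; in three further pairs the barrier differs though the reaction energy does not.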